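Look at `C[Si](C)(C)[C:8]1=[CH:4][CH2:7][C:3](=O)[O:1][CH2:5]1` and start with what is drawn. You have a six-membered ring with one oxygen in it. O1 belongs to an ester group whose carbonyl carbon is C3, and O1 also carries the methylene carbon C5. On the other side of C3 sits a second methylene carbon, C7. Between C7 and C5 lie C4 and C8, joined by the ring's double bond, and C8 bears the trimethylsilyl group. That group therefore stands right next to C5.

What has to happen? C7-C3 breaks and C5-O1 breaks. C3 and O1 leave as carbon dioxide, `O=[C:3]=[O:1]`, and the four carbons left behind make up the diene `[CH2:7]=[CH:4][C:8](=[CH2:5])[Si](C)(C)C`, with C7 and C5 as its methylene ends. C7-C4 rises to a double bond, C8-C5 rises to a double bond, and O1-C3 rises to a double bond, while C4-C8 drops to a single bond.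

What would you expect from these structures alone? The forecaster reasoned that six electrons would shift around the ring, and it expected one continuous stage with no intermediate. It reasoned that stretching C5-O1 would develop positive character over C5, C8 and C4. It thought the silyl group on C8 would help there, and that the oxygen would gather negative charge. It expected less help from polarization for C7-C3, a plain carbon-carbon bond. So C5-O1 should change before C7-C3 along the path. The forecaster reasoned that two strong bonds would have to stretch far before the energy turned over, and it guessed a figure for the barrier on that ground. It expected the diene to be largely formed by then, and it concluded that the transition state would be late.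

Now to the path itself, and two conventions for all that comes. Throughout, energies are given in electronic energy at B3LYP-D3(BJ)/def2-SVP in the gas phase, unless something else is named, and a barrier is counted from the minimum at the reactant end of the path. Also, the charges are IAO charges and the bond orders are of Wiberg's kind, in the IAO basis.

Start near the summit of the climb, and keep your eye on the two breaking bonds, C7-C3 and C5-O1. 51% into the stretch of the path in which the bonds change, the electronic energy at B3LYP-D3(BJ)/def2-SVP in the gas phase stands at 40.3 kcal/mol above the minimum at the reactant end of the path; C7-C3 is 1.78 Å long (bond order 0.61), C5-O1 is 2.16 Å long (0.30).

Where is the saddle point itself? The transition state lies at 53% of the stretch of the path in which the bonds change.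

And how high is it? The calculation gives a barrier of 40.3 kcal/mol in electronic energy above the minimum at the reactant end of the path at B3LYP-D3(BJ)/def2-SVP in the gas phase. Beside it stands a barrier of 45.8 kcal/mol in electronic energy above the minimum at the reactant end of the path at ωB97M-V/def2-TZVP//B3LYP-D3(BJ)/def2-SVP in the gas phase.

On the height, the blind forecast of 41.0 kcal/mol for the barrier in electronic energy above the minimum at the reactant end of the path at B3LYP-D3(BJ)/def2-SVP in the gas phase lies 0.7 kcal/mol over the calculated value and counts as a hit.

Now take the place of the saddle point on the path. The blind forecast that the transition state would be late does not hold: judged by how far the bond changes have come, the transition state is central.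

Which of the two breaking bonds has gone further there? At the transition state, C5-O1 is further along than C7-C3.

You can also follow each bond separately along the path. C5-O1 is half changed at 41% of the stretch of the path in which the bonds change, and C7-C3 is half changed at 59% of that stretch.

The blind forecast that C5-O1 would change before C7-C3 along the path holds: along the path C5-O1 changes before C7-C3.

Next, go down the far side toward the diene and carbon dioxide, and stay with the same two bonds. 97% into the stretch of the path in which the bonds change, the electronic energy at B3LYP-D3(BJ)/def2-SVP in the gas phase stands at 19.7 kcal/mol above the minimum at the reactant end of the path; C7-C3 is 2.34 Å long (bond order 0.09), C5-O1 is 2.46 Å long (0.03).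

And the shape of the whole path? The blind forecast that the path would run in one stage holds: along the path the bonds change in one stage.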